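In the reaction `O=[C:4]1[CH2:7][C:6](c2c(F)c(F)c(F)c(F)c2F)=[CH:3][CH2:1][O:2]1>>O=[C:4]=[O:2].Fc1c(F)c(F)c([C:6](=[CH2:7])[CH:3]=[CH2:1])c(F)c1F`, the bonds that have to break are C7-C4 and C1-O2, and between atoms that are unbonded in the reactant there is nothing to make. As drawn, from left to right, this step is a retro-hetero-Diels-Alder loss of carbon dioxide from a 3,6-dihydro-2-pyranone to a diene.

The reactant `O=[C:4]1[CH2:7][C:6](c2c(F)c(F)c(F)c(F)c2F)=[CH:3][CH2:1][O:2]1` is a cyclic ester, built on a six-membered ring of five carbons and one oxygen. A walk round the ring can start at the carbonyl carbon. C4 carries the exocyclic oxygen and is joined to O2 and to C7. C7 is a methylene carbon joined to C6. C6 is doubly bonded to C3. C3 carries one hydrogen and is joined to C1. C1 is a methylene carbon bonded to O2, which brings the walk back to the ring oxygen.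

Cutting C7-C4 and C1-O2 divides this ring into two fragments. One holds C4, O2 and the exocyclic oxygen, and it leaves as carbon dioxide `O=[C:4]=[O:2]`. In that fragment O2-C4 rises to a double bond, so that C4 ends with two double bonds to oxygen. The other fragment is the chain of C7, C6, C3 and C1, which is the diene `[CH2:1]=[CH:3][C:6](=[CH2:7])c1c(F)c(F)c(F)c(F)c1F`. In this chain C7-C6 rises to a double bond, C3-C1 rises to a double bond, and C6-C3 drops to a single bond. All four of these bonds are already ring bonds in the reactant.

Around the reacting atoms, the ring bears one substituent, a pentafluorophenyl group on C6. Its carbon attached to C6 has five ring neighbours' worth of substitution around it: each of the other five carbons of that aromatic ring carries a fluorine. The group stays on C6 throughout, and in the diene it stands on an internal carbon, with C7 and C3 as the neighbours of C6. C7 and C1 keep their two hydrogens each and become the methylene ends of the diene. C3 keeps its one hydrogen. C7 stands between C4 and the aryl-bearing C6, while C1 stands between O2 and C3.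

At B3LYP-D3(BJ)/def2-SVP in the gas phase: electronic energies, counted from the minimum at the reactant end of the path; a bond's progress is the share made of its change in Wiberg bond order between the path's two ends. 40.4 kcal/mol up to the saddle point, -0.4 kcal/mol from end to end of the path. The saddle point in numbers: C7-C4 1.77 Å (bond order 0.62) and C1-O2 2.20 Å (bond order 0.27). At the saddle point the two breaking bonds have come 54% of their way on the mean; its class, 409 steps computed alike, has a median of 53%, with eight of ten from 50% to 56%: this step lies inside that span. Up to a reaction energy of -0.4 kcal/mol, their median, these steps make up the half with the lower reaction energies, with saddle points at a median of 53%; the other half at 54%: in this class the two halves do not part clearly; this step is of the half with the lower reaction energies. The 87 classes computed alike, cut in three by their median reaction energies: in the most downhill third (-107.9 kcal/mol to -31.5 kcal/mol) the classes' saddle points lie at a median of 27%, in the middle third at 39%, in the third at the uphill end (-9.5 kcal/mol to +39.7 kcal/mol) at 51%; this step's class, at -0.4 kcal/mol, is of the last third; for related steps textbooks know this direction, the more downhill the earlier the saddle point, as the Hammond postulate. Of every 100 steps of this step's class 0 have the bond in C7-C4's place further along at the saddle point, 100 the one in C1-O2's place, and in 0 the two are level or no call can be made; in this step C1-O2 is the further along.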